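Start with what is on the page: `C1CC(CC1)=NNc1nc(cs1)-c1ccc(C(NC[C:7]#[CH:3])=O)cc1.[N-:9]=[N+:1]=[N:6]C1CCCCC1>>C1C(CCCC1)[n:6]1[n:1][n:9][c:7](CNC(c2ccc(cc2)-c2nc(sc2)NN=C2CCCC2)=O)[cH:3]1`. On the left, the substrate ends in a triple bond between C7 and C3. C3 carries the hydrogen, and C7 carries a methylene attached to the amide nitrogen. In the cyclohexyl azide, N6 sits on the ring, N1 is the central nitrogen and N9 is the terminal one. On the right, C3-N6 and C7-N9 are new bonds. The product holds a five-membered ring with three nitrogens in it.

As drawn, the step is a cycloaddition of an azide to a terminal alkyne that gives the 1,4-triazole.

The forecaster was given the structures, the changing bonds, the method and what was asked, and no number. The forecaster judged the alkyne to be unactivated. The forecaster reasoned that the methylene next to the triple bond would be a mild inductive acceptor with no conjugation to it. The forecaster assumed that the distant aryl, thiazole and hydrazone parts would have hardly any electronic effect. The forecaster thought the cyclohexyl group a plain alkyl donor. The barrier should then resemble that of a simple alkyl azide with a propargyl-type alkyne. The forecaster argued that bending both the azide and the alkyne would be the main cost. The forecaster reasoned that dispersion contact between the cyclohexyl ring and the large substrate might pull the barrier down somewhat. For the geometry, the forecaster expected C7-N9 to be the shorter forming bond because N9 would be unencumbered and would carry the more accessible lone-pair density. C3-N6 should be the longer of the two.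

Now for the calculation. Values are gas-phase electronic energy, measured from the separate molecules. OrbMol v2 (a neural network potential) supplied both energies and geometries. The potential imitates ωB97M-V with def2-TZVPD. A small network trained on like steps at the potential's target DFT level corrected both geometries and energies.

The calculation yields a 14.0 kcal/mol barrier. The blind forecast of 19.0 kcal/mol for the barrier lies 5.0 kcal/mol over the calculated value. One initial conformer underlies the barrier.

For the drawn step as a whole, the balance is a -80.8 kcal/mol reaction energy, between the separated, relaxed molecules of the two sides.

A chemist wants to see the new bonds next. The product has C3-N6 measuring 1.35 Å at the path's end and C7-N9 at 1.36 Å at the path's product end.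

Now the transition state itself. Wiberg bond orders and charges are from GFN2-xTB. The two new bonds show a C3-N6 bond order of 0.27 at the saddle point and a C7-N9 bond order of 0.30. The bonds of the alkyne and the azide show a C3-C7 bond order of 2.56, an N6-N1 bond order of 1.50 and an N1-N9 bond order of 2.01.

Then the distances, one bond at a time. The optimised structure has C3-N6 measuring 2.15 Å in the transition structure. The guess of 2.21 Å for C3-N6 is 0.06 Å longer than the calculated value.

On the bond to N9, the same structure has C7-N9 at 2.10 Å at the transition state. The guess of 2.10 Å for C7-N9 is exactly the calculated value.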